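I start with what is drawn. The reactant is `C=C(O)C(N)C(N)=O`, with labels `C=[C:6](O)[CH:8](N)[C:2](N)=[O:4]`. C6 is a vinyl carbon. It bears a hydroxyl group and a terminal methylene end. C8 is the carbon beside it, and it carries an amino group and one hydrogen. C8 is also joined to C2, the amide carbon, which holds its own amino group and the carbonyl oxygen O4. The product is `C=C(O)O/C(N)=C/N`.

Now I list the changes. C6-O4 forms. C6-C8 breaks. C2-O4 drops to a single bond. C2-C8 rises to a double bond. The hydroxyvinyl carbon therefore moves from carbon to oxygen. The reacting atoms C6, C8, C2 and O4 form a ring of four atoms at the transition state.

What would one expect from the structures alone? The forecaster reasoned that a shift of this kind through four centres has no easy route, so the barrier should be high. It reasoned that the amino group on C8 could push electron density toward C8 as C6-C8 stretches. The forecaster pictured positive character on the departing C6, which the hydroxyl group there would stabilise. This polarisation should ease the loosening of the carbon-carbon bond, so the forecaster's estimate of the barrier was tempered. The forecaster argued that O4 would become nucleophilic only as carbonyl character is lost. It therefore expected C6-C8 to change before C6-O4. The forecaster pictured the new carbon-oxygen bond coming in a distinct second phase, so that the path would run in two stages through one saddle point. The forecaster judged that trading the amide carbonyl for the product's linkages should cost energy, so it expected a late transition state.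

Now I walk the path. I fix my conventions before any number: unless something else is named, an energy here is an electronic energy at B3LYP-D3(BJ)/def2-SVP in the gas phase, and a barrier is counted from the minimum at the reactant end of the path. Also, the bond orders are of Wiberg's kind, in the IAO basis.

I look at the start of the stretch and ask where C6 stands between its two partners. In the calculation, at 1% of the stretch of the path in which the bonds change the electronic energy at B3LYP-D3(BJ)/def2-SVP in the gas phase is 37.6 kcal/mol above the minimum at the reactant end of the path, with C6-O4 at 2.32 Å (bond order 0.02), C6-C8 at 1.73 Å (0.89).

Next I go to the top and watch the same two bonds. There, at 60% of that stretch the energy is 84.6 kcal/mol, with C6-O4 at 1.80 Å (bond order 0.46), C6-C8 at 2.11 Å (0.42).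

How high is the climb? The path's own top amounts to an 84.6 kcal/mol barrier in electronic energy above the minimum at the reactant end of the path at B3LYP-D3(BJ)/def2-SVP in the gas phase. The second level, on the same geometry, returns an 86.6 kcal/mol barrier in electronic energy above the minimum at the reactant end of the path at ωB97M-V/def2-TZVP//B3LYP-D3(BJ)/def2-SVP in the gas phase. On the height, the blind forecast of 46.0 kcal/mol for the barrier in electronic energy above the minimum at the reactant end of the path at B3LYP-D3(BJ)/def2-SVP in the gas phase was 38.6 kcal/mol too low.

Where does the saddle point lie? The blind forecast that the transition state would be late does not hold: judged by how far the bond changes have come, the transition state is central.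

Which of the two bonds moves ahead of the other? As to the sequence, the forecast that C6-C8 would change before C6-O4 along the path has the numbers leaning in its favour: they put C6-C8 ahead, though not by enough on every measure for a firm call.

That leaves the outline of the path: the forecast that the path would run in two stages does not hold: the path has a single stage.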